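The step as drawn is `C1CC[Se:5]C1.FC(F)(F)[C:3](=[O:2])[O:4][OH:1]>>C1CC[Se:5](=[O:1])C1.FC(F)(F)[C:3]([OH:2])=[O:4]`. On the left, selenium Se5 stands in a five-membered ring, and its two neighbours are methylene carbons. In the other reactant, O1 carries H1 and is joined to O4. O4 is joined to C3, which also bears O2 and a trifluoromethyl group.

As drawn, from left to right, this step is an oxidation of a selenide to the selenoxide by a peracid.

Reading across the arrow, O1 ends up on selenium and H1 ends up on O2. Se5-O1 forms, H1-O2 forms, O1-H1 breaks and O1-O4 breaks. C3-O2 drops to a single bond and O4-C3 rises to a double bond.

How high is the barrier of this step, and does its height stay one number when the kind of energy or the zero of the count changes?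

For what comes next, energies are given in electronic energy at ωB97M-V/def2-TZVP//B3LYP-D3(BJ)/def2-SVP in the gas phase and a barrier is counted from the separated molecules, unless something else is named. Bare electronic energy gives a barrier of 3.7 kcal/mol above the separated molecules, in electronic energy at ωB97M-V/def2-TZVP//B3LYP-D3(BJ)/def2-SVP in the gas phase.

What does the zero-point correction do to that figure? It leads to a barrier of 3.3 kcal/mol above the separated molecules, in electronic energy with zero-point energy at ωB97M-V/def2-TZVP//B3LYP-D3(BJ)/def2-SVP in the gas phase. The barrier, counted from the separated molecules, moves by 0.4 kcal/mol when electronic energy with zero-point energy takes the place of electronic energy at B3LYP-D3(BJ)/def2-SVP in the gas phase: the two values count as about the same.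

The next kind of energy is enthalpy. The enthalpy of activation is the difference in enthalpy between the transition state and the starting point, which puts the zero-point and thermal energy on top of the electronic energy. Here the step shows a barrier of 3.6 kcal/mol above the separated molecules, in enthalpy at ωB97M-V/def2-TZVP//B3LYP-D3(BJ)/def2-SVP in the gas phase. The barrier, counted from the separated molecules, moves by 0.1 kcal/mol when enthalpy takes the place of electronic energy at B3LYP-D3(BJ)/def2-SVP in the gas phase: the two values count as about the same.

What happens once free energy is taken? The calculation arrives at a barrier of 13.3 kcal/mol above the separated molecules, in free energy (harmonic, 1 atm) at ωB97M-V/def2-TZVP//B3LYP-D3(BJ)/def2-SVP in the gas phase. The barrier, counted from the separated molecules, rises by 9.6 kcal/mol when free energy (harmonic, 1 atm) takes the place of electronic energy at B3LYP-D3(BJ)/def2-SVP in the gas phase.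

How do the low modes weigh in? Grimme's treatment of them yields a barrier of 15.4 kcal/mol above the separated molecules, in free energy (low modes after Grimme, 1 atm) at ωB97M-V/def2-TZVP//B3LYP-D3(BJ)/def2-SVP in the gas phase. The barrier, counted from the separated molecules, rises by 11.7 kcal/mol when free energy (low modes after Grimme, 1 atm) takes the place of electronic energy at B3LYP-D3(BJ)/def2-SVP in the gas phase.

The choice of standard state is the last question of this kind. With harmonic modes, the change of standard state gives a barrier of 11.4 kcal/mol above the separated molecules, in free energy (harmonic, 1 M) at ωB97M-V/def2-TZVP//B3LYP-D3(BJ)/def2-SVP in the gas phase. With Grimme's low modes, it gives a barrier of 13.5 kcal/mol above the separated molecules, in free energy (low modes after Grimme, 1 M) at ωB97M-V/def2-TZVP//B3LYP-D3(BJ)/def2-SVP in the gas phase.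

From where is the barrier counted? The two partners can start as separated molecules, or as the complex that they form. From this second zero, the step has a barrier of 11.8 kcal/mol above the complex of the two partners, in electronic energy at ωB97M-V/def2-TZVP//B3LYP-D3(BJ)/def2-SVP in the gas phase. The free-energy counterpart is a barrier of 10.2 kcal/mol above the complex of the two partners, in free energy (harmonic, 1 atm) at ωB97M-V/def2-TZVP//B3LYP-D3(BJ)/def2-SVP in the gas phase.

How far apart do the two zeros lie? Counted from the complex of the two partners the barrier in electronic energy at B3LYP-D3(BJ)/def2-SVP in the gas phase is 12.6 kcal/mol higher than counted from the separated molecules. One caution: in a basis of this size each partner borrows the other's basis functions once the two are close, which lowers the complex and the transition state by a few kcal/mol against the separated molecules (basis-set superposition).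

Where does the step lead? The step has a reaction energy that comes to -45.3 kcal/mol between the minima at the two ends of the path, in electronic energy at ωB97M-V/def2-TZVP//B3LYP-D3(BJ)/def2-SVP in the gas phase. The path shows a reaction energy that comes to -42.2 kcal/mol between the minima at the two ends of the path, in electronic energy at B3LYP-D3(BJ)/def2-SVP in the gas phase.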